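`COc1ccc([N:8]=[N+:1]=[N-:7])cc1.C1[CH:3]=[CH:2]1`

The question: what do the two molecules of this step become, and which bonds change between them?

The ring of atoms in which the bonds change has five members, N8, N1, N7, C2 and C3, and it stands in the drawn reaction `COc1ccc([N:8]=[N+:1]=[N-:7])cc1.C1[CH:3]=[CH:2]1>>COc1ccc([N:8]2[N:1]=[N:7][C@H:2]3C[C@@H:3]23)cc1`. The step drawn here, read from left to right, is a 1,3-dipolar cycloaddition of an azide to an alkene.

On the left, the azide is a chain of three nitrogens, N8, N1 and N7, attached through N8 to a benzene ring that carries a methoxy group in the para position. As drawn, N1 has a positive formal charge and N7 a negative one. The alkene is cyclopropene, a three-membered carbon ring with C2 and C3 as its double-bonded pair and a methylene group as its third member. On the right stands one molecule, a bicycle in which the five-membered ring shares C3-C2 with the three-membered ring. N8-C3 forms, and N7-C2 forms: these are the two new bonds, each joining an end of the azide chain to a carbon of the alkene. N8-N1 drops to a single bond, and C3-C2 drops to a single bond. The formal charges on N1 and N7 are gone from the product, and C2 and C3 are drawn there as stereocentres.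

Throughout this class two molecules become one; the geometries, the harmonic frequencies and the energies all come from one level, B3LYP-D3(BJ)/def2-SVP in the gas phase; each reaction energy is the difference between the separate, relaxed molecules of the two sides: what the product side has, less what the reactant side has. In electronic energy the reaction energy is -53.7 kcal/mol, with zero-point energy -48.8 kcal/mol: this step's correction comes to +4.9 kcal/mol. The correction is a change in zero-point energy, the energy that every vibration keeps even at absolute zero: where two molecules join, part of their translation and rotation turns into new vibrations, which add to the product side's zero-point energy. Over all 22,029 computed steps in which two molecules become one, whatever their class, none larger than 28 non-hydrogen atoms, around a median of +4.5 kcal/mol, four in five of the corrections lie from +3.4 kcal/mol to +5.6 kcal/mol; a step of an unknown class can go by this: add 4.5 kcal/mol to its electronic reaction energy, give or take 1.1 kcal/mol. That count is mostly of cycloadditions, though, and a whole class of any kind can lie outside its margin. +4.0 kcal/mol is the median correction of 636 counted steps of this one class; four in five of them lie from +3.6 kcal/mol to +4.5 kcal/mol; this step lies over that range. On a further step of the class the estimate of the reaction energy with zero-point energy is its electronic reaction energy plus 4.0 kcal/mol, give or take 0.5 kcal/mol (how far that range reaches from its median); the two margins come from how far the corrections scatter; the error of the level itself is in neither. For this step the coarser estimate is -49.2 kcal/mol, the computed value -48.8 kcal/mol: 0.4 kcal/mol away, inside the coarser rule's margin of 1.1 kcal/mol. The class's rule yields -53.7 kcal/mol plus 4.0 kcal/mol, that is -49.7 kcal/mol, and leaves 0.9 kcal/mol to the computed -48.8 kcal/mol: outside the class's margin of 0.5 kcal/mol; the nearer estimate is the coarser one.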